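Take this step, and begin with the groups at its reacting atoms: `CC(=O)[C:5]([C:1](C)=[O:6])=[C:4]=[O:9].CO[C:8]#[CH:7]>>CO[c:8]1[c:4](=[O:9])[c:5](C(C)=O)[c:1](C)[o:6][cH:7]1`. The step drawn here, read from left to right, is a [4+2] cycloaddition of an alpha-oxoketene with an alkyne to a 4H-pyran-4-one.

What do you have on the left? One molecule is the alpha-oxoketene, `CC(=O)[C:5](=[C:4]=[O:9])[C:1](C)=[O:6]`. Its C4 is the central carbon of the ketene unit, with O9 as the ketene oxygen, and its C5 carries two acetyl groups. The other molecule is methoxyacetylene, `[CH:7]#[C:8]OC`, with the methoxy group on C8 and a hydrogen on C7. And on the right? One molecule, `CO[c:8]1[cH:7][o:6][c:1](C)[c:5](C(C)=O)[c:4]1=[O:9]`, built around a six-membered ring. Its ring atoms come from both sides: C1, C4, C5 and O6 from the ketene, C7 and C8 from the alkyne.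

Which bonds are new? Two of them. O6-C7 forms between the acetyl oxygen and the hydrogen-bearing alkyne carbon, and C4-C8 forms between the ketene carbon and the methoxy-bearing alkyne carbon. Which bonds are gone? As drawn, no atoms part company, but three bonds lose order: the triple bond C7-C8 drops to a double bond, C5-C4 drops to a single bond, and O6-C1 drops to a single bond. C1-C5 rises to a double bond. Which acetyl group reacts? The one holding C1 and O6: its methyl group ends up on the ring atom C1, and the other acetyl group ends up on the ring atom C5.

In this class two molecules become one; a reaction energy here is the product side's energy less the reactant side's, taken between the separate, relaxed molecules of the two sides; the level is B3LYP-D3(BJ)/def2-SVP in the gas phase, for geometries and harmonic frequencies too; each species counts as an ideal gas at 1 atm, 298.15 K. In electronic energy the reaction energy is -65.2 kcal/mol, in free energy -45.2 kcal/mol: this step's correction comes to +20.0 kcal/mol. By itself the entropy term is +16.1 kcal/mol: of two molecules' translation and rotation only one molecule's is left in the product; the rest of the correction, +3.9 kcal/mol, is zero-point energy and thermal enthalpy. Across all classes, over 22,021 computed steps in which two molecules become one (none larger than 28 non-hydrogen atoms), +18.1 kcal/mol is the median correction, and from +16.1 kcal/mol to +19.7 kcal/mol lie four in five; where no class is known, add 18.1 kcal/mol to the electronic reaction energy and keep a margin of 2.0 kcal/mol. The margin is too narrow for some kinds of joining, though, whose correction is only about 15 kcal/mol. Set apart as this class, 277 counted steps show a median correction of +18.8 kcal/mol, with +17.5 kcal/mol to +20.1 kcal/mol for four in five; this step lies inside that range. With the class known, add 18.8 kcal/mol to a further step's electronic reaction energy to get the one in free energy, with a margin of 1.3 kcal/mol, as far as that range reaches from the median; what the margin covers is the correction's spread, not the error of a reaction energy. For this step the count of molecules alone leads to -47.1 kcal/mol, the calculation to -45.2 kcal/mol: a gap of 1.9 kcal/mol, inside the count's margin of 2.0 kcal/mol. The class's rule on this step: -65.2 kcal/mol plus 18.8 kcal/mol gives -46.4 kcal/mol, 1.2 kcal/mol from the computed -45.2 kcal/mol, inside the class's margin of 1.3 kcal/mol; the nearer estimate is the class's. B3LYP-D3(BJ)/def2-SVP puts this step's electronic reaction energy too low: on the same geometries ωB97M-V/def2-TZVP gives -58.0 kcal/mol.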